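Start with the ring in which the bonds change, the six-membered ring of the reactant in `N[C:9]1=CC[CH:7]=[C:5](N)[O:6]1>>N[C:9]1=CC[CH:7]1[C:5](N)=[O:6]`. In this step, as in every member of its class, a carbon-carbon bond forms, a carbon-oxygen bond breaks, a carbon-oxygen single bond becomes a double bond and a carbon-carbon double bond becomes a single bond; the members are steps that start from one molecule, all from a public data set and recomputed here. The class takes in which changing bonds share an atom and leaves out all else in a structure; in size the members go up to 10 non-hydrogen atoms.

What are you looking at on the left? One molecule, with a ring of five carbons and one oxygen. Go round it from the oxygen. O6 is bonded to C5 and to C9. C5 carries an amino group and a double bond to C7. C7 bears one hydrogen and is bonded to a methylene carbon. That methylene carbon is bonded to an unlabelled ring carbon with one hydrogen, and this carbon is double-bonded to C9. C9 carries the second amino group.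

Which atoms react? C9, O6, C5 and C7, and at the saddle point they form a ring of four atoms. And which bonds change? C7 and C9 are unbonded in the reactant, and C9-C7 forms. C9-O6 breaks. C5-O6 rises to a double bond, and C5-C7 drops to a single bond.

What do you have on the right? A new four-membered ring of carbons, closed by C9-C7. C7 now bears one hydrogen and C5, which is the carbon of a primary amide group with O6 as its carbonyl oxygen. C9 bears its amino group and a double bond inside the new ring.

In this class one molecule passes through the saddle point; its barriers here are measured from the minimum at the reactant end of the path, at B3LYP-D3(BJ)/def2-SVP, on that level's own geometries and harmonic frequencies, the gas ideal at 1 atm, 298.15 K. A free energy of activation holds more than the electronic barrier: the changes in zero-point energy and thermal enthalpy, and the entropy change times minus the temperature. For this step the calculation gives 60.9 kcal/mol in electronic energy and 56.8 kcal/mol in free energy: its correction is -4.1 kcal/mol. -1.1 kcal/mol is the entropy term by itself: translation and nearly all rotation of the single molecule carry through to the saddle point unchanged. Four in five of 79 counted steps of the class show a correction from -3.5 kcal/mol to -0.3 kcal/mol, median -1.8 kcal/mol; this step's correction lies under that range. The rule to carry over: electronic barrier less 1.8 kcal/mol gives the barrier in free energy, within 1.7 kcal/mol for at least four in five counted steps. What the median correction gives here, 59.1 kcal/mol, misses the computed 56.8 kcal/mol by 2.3 kcal/mol: outside the margin.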